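Study notes on the sulfenate step. Start with the groups on the drawing: `C[S:2][O:6][C:8](C)(C)[C:1]#[C:7]c1ccccc1>>C[S@@:2](=[O:6])[C:7](c1ccccc1)=[C:1]=[C:8](C)C`. C8 carries two methyl groups and O6, S2 carries a methyl group and O6, C7 carries the phenyl ring, and C1 links C7 to C8. The C7-S2 bond forms and the C8-O6 bond breaks, and S2, O6, C8, C1 and C7 make up a ring of five atoms at the transition state. The step drawn here, read from left to right, is a [2,3]-sigmatropic rearrangement of a propargylic sulfenate to an allenyl sulfoxide.

From these structures one would expect the two methyl groups on C8 to stabilise partial positive character there as the carbon-oxygen bond loosens. The forecaster reasoned that the sulfur lone pair was nucleophilic and that the bond from oxygen to carbon was weak. The cyclic transition state should therefore come easily. The forecaster argued that the overall energy would rest on trading a weak sulfur-oxygen single bond for the strong double bond of a sulfoxide. The step should come out clearly downhill.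

Now the height of the climb. The setting, unless another is named: electronic energy, ωB97M-V/def2-TZVP//B3LYP-D3(BJ)/def2-SVP, the gas phase, with a barrier measured from the reactant at its lowest located minimum. The calculation gives a 21.8 kcal/mol barrier at ωB97M-V/def2-TZVP//B3LYP-D3(BJ)/def2-SVP in the gas phase, in electronic energy, above the reactant at its lowest located minimum. The blind forecast of 14.0 kcal/mol for the barrier in electronic energy above the reactant at its lowest located minimum at ωB97M-V/def2-TZVP//B3LYP-D3(BJ)/def2-SVP in the gas phase turned out 7.8 kcal/mol too low.

On to the kinds of energy for this same saddle point. Zero-point energy comes in first, with a 20.4 kcal/mol barrier at ωB97M-V/def2-TZVP//B3LYP-D3(BJ)/def2-SVP in the gas phase, in electronic energy with zero-point energy, above the reactant at its lowest located minimum. Enthalpy is the next kind, with a 20.2 kcal/mol barrier at ωB97M-V/def2-TZVP//B3LYP-D3(BJ)/def2-SVP in the gas phase, in enthalpy, above the reactant at its lowest located minimum. Free energy comes in as a 21.4 kcal/mol barrier at ωB97M-V/def2-TZVP//B3LYP-D3(BJ)/def2-SVP in the gas phase, in free energy (harmonic, 1 atm), above the reactant at its lowest located minimum. The treatment of low modes after Grimme sets each vibration's entropy between that of a harmonic oscillator and that of a free rotor, the softer the vibration the closer to the rotor, and leaves zero-point energy and enthalpy harmonic. That treatment yields a 20.8 kcal/mol barrier at ωB97M-V/def2-TZVP//B3LYP-D3(BJ)/def2-SVP in the gas phase, in free energy (low modes after Grimme, 1 atm), above the reactant at its lowest located minimum.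

Then the level of theory. With the saddle point and the minima on both sides kept as optimised at B3LYP-D3(BJ)/def2-SVP, the barrier in electronic energy above the reactant at its lowest located minimum in the gas phase comes to 18.8 kcal/mol at B3LYP-D3(BJ)/def2-SVP, 20.1 kcal/mol at PBE0-D3(BJ)/def2-SVP, 26.0 kcal/mol at ωB97X-D/def2-SVP, 21.2 kcal/mol at ωB97X-D/def2-TZVP and 21.8 kcal/mol at ωB97M-V/def2-TZVP. For one functional on the small basis, in electronic energy in the gas phase, the change from B3LYP-D3(BJ)/def2-SVP to ωB97X-D/def2-SVP//B3LYP-D3(BJ)/def2-SVP raises the barrier, counted from the reactant at its lowest located minimum, by 7.2 kcal/mol.

Solvent comes at the end, acetonitrile first: going from the gas phase to a conductor-like polarizable continuum model of acetonitrile at B3LYP-D3(BJ)/def2-SVP, in electronic energy, moves the barrier, counted from the reactant at its lowest located minimum, by 0.2 kcal/mol: the two values count as about the same. For toluene, going from the gas phase to a conductor-like polarizable continuum model of toluene at B3LYP-D3(BJ)/def2-SVP, in electronic energy, moves the barrier, counted from the reactant at its lowest located minimum, by 0.1 kcal/mol: the two values count as about the same.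

Now where the step leads. The step ends with a -0.3 kcal/mol reaction energy at ωB97M-V/def2-TZVP//B3LYP-D3(BJ)/def2-SVP in the gas phase, in electronic energy, between the minima at the two ends of the path. The blind forecast of -22.0 kcal/mol for the reaction energy in electronic energy between the reactant and the product, each at its lowest located minimum at ωB97M-V/def2-TZVP//B3LYP-D3(BJ)/def2-SVP in the gas phase turned out 21.7 kcal/mol too low.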